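How far does the barrier of this step differ from one level of theory to another: `c1cncc(/[CH:5]=[CH:2]/COC/[CH:6]=[CH:4]/[CH:9]=[CH2:3])c1>>c1cncc([C@@H:5]2[CH2:3][CH:9]=[CH:4][C@@H:6]3COC[C@H:2]32)c1`?

Let us start with the bonds that have to change. Two bonds form, C3-C5 and C6-C2, and none breaks outright. C5-C2 drops to a single bond, as do C3-C9 and C4-C6, and C9-C4 rises to a double bond. Now read the reactant with those labels in mind. C3-C9 and C4-C6 are the two double bonds of the diene, with C3 and C6 at its ends. C5-C2 is the other double bond, and C5 carries the pyridine ring. C2 reaches C6 through a chain of carbon, oxygen and carbon. In the product, a six-membered ring is fused to a five-membered ring that holds the oxygen. The step drawn here, read from left to right, is an intramolecular Diels-Alder reaction. The saddle point has the trans shape: the two rings meet at a reacting carbon-carbon bond, and the ring fusion there is trans.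

Now to your question. The saddle point and the minima on both sides were optimised at B3LYP-D3(BJ)/def2-SVP, and PBE0-D3(BJ)/def2-TZVP and ωB97X-D/def2-TZVP are single points on those structures. How high is the barrier at each level? What does going to each single-point level do to it? The level is B3LYP-D3(BJ)/def2-SVP in the gas phase, the energies are given in electronic energy and a barrier is counted from the reactant at its lowest located minimum, unless something else is named.

Take the two single-point levels in turn. From B3LYP-D3(BJ)/def2-SVP to PBE0-D3(BJ)/def2-TZVP//B3LYP-D3(BJ)/def2-SVP the barrier, counted from the reactant at its lowest located minimum, falls by 1.9 kcal/mol; both barriers are in electronic energy in the gas phase. Then comes the other one: from B3LYP-D3(BJ)/def2-SVP to ωB97X-D/def2-TZVP//B3LYP-D3(BJ)/def2-SVP the barrier, counted from the reactant at its lowest located minimum, rises by 4.6 kcal/mol; both barriers are in electronic energy in the gas phase. What, then, is the height of the saddle point at each level? Keeping the structures of the saddle point and of the minima on both sides as B3LYP-D3(BJ)/def2-SVP gave them, the barrier in electronic energy above the reactant at its lowest located minimum in the gas phase is 22.9 kcal/mol at B3LYP-D3(BJ)/def2-SVP, 21.0 kcal/mol at PBE0-D3(BJ)/def2-TZVP and 27.5 kcal/mol at ωB97X-D/def2-TZVP.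

Last, the product side. Closing both new bonds brings a reaction energy that comes to -28.6 kcal/mol in electronic energy between the reactant and the product, each at its lowest located minimum at B3LYP-D3(BJ)/def2-SVP in the gas phase. Beside it stands a reaction energy that comes to -35.9 kcal/mol in electronic energy between the reactant and the product, each at its lowest located minimum at PBE0-D3(BJ)/def2-TZVP//B3LYP-D3(BJ)/def2-SVP in the gas phase. The third value is a reaction energy that comes to -33.6 kcal/mol in electronic energy between the reactant and the product, each at its lowest located minimum at ωB97X-D/def2-TZVP//B3LYP-D3(BJ)/def2-SVP in the gas phase.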